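Three bonds are at stake in `O=C(C[C:4](CC(=O)C(F)(F)F)=[O+:2][O-:6])C(F)(F)F.FC(F)C[OH:8]>>O=C(C[C:4](CC(=O)C(F)(F)F)([O:2][OH:6])[O:8]CC(F)F)C(F)(F)F`: C4-O8 and O6-H8 form, and O8-H8 breaks. The step drawn here, read from left to right, is an addition of the O-H bond of a single water or alcohol molecule across a carbonyl oxide, computed in the gas phase. Partner A is `O=C(C[C:4](CC(=O)C(F)(F)F)=[O+:2][O-:6])C(F)(F)F`, which bears O2, C4 and O6, and partner B is `[OH:8]CC(F)F`, which bears H8 and O8.

What does the drawing tell you? C4 carries two methylene arms, and each arm ends in a carbonyl group bearing a trifluoromethyl group. C4 is doubly bonded to O2, which has the positive formal charge, and O2 is joined to O6, which has the negative one. In partner B, O8 stands on a methylene group whose neighbouring carbon bears two fluorines. In the product, C4-O2 drops to a single bond, the former H8 sits on O6, and O8 sits on C4.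

How far apart are these atoms at the saddle point? The optimised structure has 1.98 Å for C4-O8 and 1.40 Å for O6-H8 and 1.10 Å for O8-H8 at the transition state. How far has each bond come? You need a yardstick, and here bond orders are Wiberg bond orders in the IAO basis, at B3LYP-D3(BJ)/def2-SVP. C4-O8 has made 37% of its change in bond order at the transition state. For the two bonds to H8, at the transition state, O6-H8 and O8-H8 are about equally far along, and along the path O6-H8 and O8-H8 change together. Where does that put the saddle point on the path? On average the three forming and breaking bonds stand at 30% of their change in bond order at the transition state, and the transition state is early. The saddle point has a single imaginary frequency of 501i cm-1, and O6-H8 makes up 63% of the stretching of the three forming and breaking bonds in the imaginary mode.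

Now you can turn to the energies. Unless something else is named, an energy here is an electronic energy at ωB97M-V/def2-TZVP on geometries from B3LYP-D3(BJ)/def2-SVP in the gas phase and a barrier is counted from the complex of the two partners. Which pair of frontier orbitals lies closer? The gap from the HOMO of partner B to the LUMO of partner A at B3LYP-D3(BJ)/def2-SVP, 4.9 eV, is smaller than the gap from the HOMO of partner A to the LUMO of partner B at B3LYP-D3(BJ)/def2-SVP, 8.7 eV. What does it cost to bend each partner into shape? The electronic distortion energy of partner B at B3LYP-D3(BJ)/def2-SVP in the gas phase, 11.4 kcal/mol, is smaller than that of partner A, 22.2 kcal/mol. Against that cost, the calculation has an electronic interaction energy of -41.5 kcal/mol between the two distorted partners at the transition state at B3LYP-D3(BJ)/def2-SVP in the gas phase.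

How high is the climb? The path runs in one stage. You are looking at an 11.1 kcal/mol barrier at ωB97M-V/def2-TZVP//B3LYP-D3(BJ)/def2-SVP in the gas phase, in electronic energy, above the complex of the two partners. And where does the step end? It closes with a reaction energy of -29.0 kcal/mol at ωB97M-V/def2-TZVP//B3LYP-D3(BJ)/def2-SVP in the gas phase, in electronic energy, between the minima at the two ends of the path.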